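`C[C:1](C)=[S+:9][O-:4].FC(F)(F)[C:7]#[C:6]C(F)(F)F`

Two methyl groups sit on C1 of the sulfine `C[C:1](C)=[S+:9][O-:4]`, and a trifluoromethyl group sits on each of C6 and C7 of the alkyne `FC(F)(F)[C:7]#[C:6]C(F)(F)F`. The reaction as drawn is `C[C:1](C)=[S+:9][O-:4].FC(F)(F)[C:7]#[C:6]C(F)(F)F>>C[C:1]1(C)[S:9][O:4][C:6](C(F)(F)F)=[C:7]1C(F)(F)F`. As drawn, from left to right, this step is a 1,3-dipolar cycloaddition of a sulfine (a thiocarbonyl oxide) to an alkyne. In the sulfine, C1 bears the two methyl groups and a double bond to S9, and it carries no hydrogen. S9 has the formal positive charge and is bonded to O4, which has the formal negative charge, so C1, S9 and O4 make up the dipole, with C1 and O4 as its two ends. The alkyne has the triple bond C7-C6, and the two carbons of that bond carry the same group, so the molecule as drawn has two equivalent ends: exchanging C6 and C7 leads to the same product. The bond C1-C7 forms between the carbon end of the dipole and one alkyne carbon, and the bond O4-C6 forms between the oxygen end and the other. Two bonds form in this step, and none breaks as drawn. C1-S9 drops to a single bond, and C7-C6 drops to a double bond. Between S9 and O4 the drawings show a single bond on both sides. At the saddle point the reacting atoms form a ring of five atoms. The product `C[C:1]1(C)[S:9][O:4][C:6](C(F)(F)F)=[C:7]1C(F)(F)F` holds a new five-membered ring of C1, S9, O4, C6 and C7, and its formal charges are gone. C1 now bears the two methyl groups, S9 and C7, and C6 bears O4, a trifluoromethyl group and the double bond to C7. The geometries come from B3LYP-D3(BJ)/def2-SVP; the barriers, electronic energies in the gas phase, count from the separated molecules. At B3LYP-D3(BJ)/def2-SVP this step's barrier is 4.7 kcal/mol, at ωB97M-V/def2-TZVP 14.7 kcal/mol: a move by +10.0 kcal/mol. Over 511 steps of the class, computed alike, that change has a median of +10.6 kcal/mol; its middle eight tenths run from +9.5 kcal/mol to +11.7 kcal/mol: this step lies inside that span. What to allow for on a next step of this class computed alike: 1.1 kcal/mol around the barrier at B3LYP-D3(BJ)/def2-SVP with the class's median added, as in eight of ten or more of these steps. This step's own sum, 15.3 kcal/mol, misses its barrier at ωB97M-V/def2-TZVP by 0.6 kcal/mol: within the allowance.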